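The forecaster in this case could see the structures, the bonds that change, the level, the medium and what was asked; it could see no number of the calculation. Neither energies nor distances were open to it, so whatever it would say about the step would have to come from the drawing alone. The reaction as drawn is `C1CC1[N+:6](=[CH2:5])[O-:4].C1COC([C:7]#[CH:9])O1>>C1COC([C:7]2=[CH:9][CH2:5][N:6](C3CC3)[O:4]2)O1`. The step drawn here, read from left to right, is a 1,3-dipolar cycloaddition of a nitrone to an alkyne. Partner A is `[CH2:5]=[N+:6]([O-:4])C1CC1`, which bears O4, C5 and N6, and partner B is `[CH:9]#[C:7]C1OCCO1`, which bears C7 and C9.

Reading the labels, N6 in partner A carries a cyclopropyl group, is double-bonded to the methylene carbon C5 and is single-bonded to O4. N6 bears the formal positive charge and O4 the negative one. In partner B, C9 is the terminal alkyne carbon with its hydrogen, and C7 is joined to the ring carbon of the acetal, a five-membered ring that holds two oxygen atoms. Two bonds form: C5-C9 and O4-C7. C5-N6 drops to a single bond, and the triple bond C9-C7 becomes a double bond in the product. The new ring of the product has five members, O4, N6, C5, C9 and C7, with the acetal on C7 and the cyclopropyl group on N6.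

From these structures the forecaster reasoned toward three things: the barrier, the two forming contacts and the place of the transition state on the path. It reasoned that the linear triple bond would have to bend on the way to the transition state. It judged that the acetal would be only mildly electron-withdrawing and would polarise the alkyne little. The forecaster judged both partners to be unactivated and expected a barrier to match, counted from the complex of the two partners. For the geometry it expected two contacts still stretched well beyond their final lengths. The forecaster expected C5-C9 to be the shorter of the two since it would join the unsubstituted C5 to the terminal C9. O4-C7 should be the longer contact since C7 would bring the acetal with it. The forecaster concluded that a strongly exothermic ring formation would put the transition state early.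

For the energies, unless something else is named, an energy here is an electronic energy at ωB97M-V/def2-TZVP on geometries from B3LYP-D3(BJ)/def2-SVP in the gas phase and a barrier is counted from the complex of the two partners. The path runs in one stage. The step as a whole has a reaction energy that comes to -46.0 kcal/mol in electronic energy between the minima at the two ends of the path at ωB97M-V/def2-TZVP//B3LYP-D3(BJ)/def2-SVP in the gas phase. The calculation gives a barrier that comes to 16.1 kcal/mol in electronic energy above the complex of the two partners at ωB97M-V/def2-TZVP//B3LYP-D3(BJ)/def2-SVP in the gas phase. The blind forecast of 16.0 kcal/mol for the barrier in electronic energy above the complex of the two partners at ωB97M-V/def2-TZVP//B3LYP-D3(BJ)/def2-SVP in the gas phase was 0.1 kcal/mol too low, which counts as a hit.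

The geometry of the saddle point comes next, beginning with the carbon-carbon contact. In the optimised structure one finds C5-C9 measuring 2.15 Å at the transition state. The forecast of 2.20 Å for C5-C9 was 0.05 Å too long, which counts as a hit. The carbon-oxygen contact has O4-C7 measuring 2.15 Å. The forecast of 2.32 Å for O4-C7 was 0.17 Å too long. The ring of the product has C5-C9 measuring 1.51 Å at the product end of the path and O4-C7 measuring 1.37 Å.

A second measure of the saddle point is the bond order, and with it come the charges: the bond orders are of Wiberg's kind, in the IAO basis and the charges are IAO charges, at B3LYP-D3(BJ)/def2-SVP. The bond order of O4-C7 at the transition state, 0.29, is smaller than that of C5-C9, 0.37. Inside the two partners, the bonds that carry over into the ring stand at a bond order of 1.38 for C5-N6 at the transition state, a bond order of 2.49 for C9-C7 and a bond order of 1.24 for N6-O4.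

How much charge passes between the partners is the next question. Partner A has given up 0.04 e of charge at the transition state, and partner B has taken up 0.04 e of charge at the transition state. Atom by atom, the calculation sets -0.27 e on C5 at the reactant end of the path beside -0.18 e on C5 at the transition state. The oxygen end of partner A has -0.52 e on O4 at the reactant end of the path beside -0.44 e on O4 at the transition state. On partner B the pair for the terminal carbon is -0.22 e on C9 at the reactant end of the path and -0.25 e on C9 at the transition state. Its other alkyne carbon shows -0.05 e on C7 at the reactant end of the path and -0.03 e on C7 at the transition state.

The remaining question is how far the step has travelled at the saddle point. C5-C9 has made 36% of its change in bond order, and O4-C7 has made 27% of its change in bond order. The two forming bonds have made 32% of their change in bond order on average. The blind forecast that the transition state would be early holds: the saddle point is early.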